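Start with the bonds, class: in `O=C1CC[N+:5](=[CH2:3])[N-:6]1.CC(=O)[C:8]#[CH:4]>>CC(=O)[C:8]1=[CH:4][CH2:3][N:5]2CCC(=O)[N:6]21`, C3-C4 and N6-C8 form, and nothing is drawn as breaking. C3-N5 drops to a single bond, and C4-C8, drawn triple on the left, is drawn double on the right. As drawn, from left to right, this step is a 1,3-dipolar cycloaddition of an azomethine imine to an alkyne. Partner A is `[CH2:3]=[N+:5]1CCC(=O)[N-:6]1`, which bears C3, N5 and N6, and partner B is `[CH:4]#[C:8]C(C)=O`, which bears C4 and C8.

What sits on the reacting atoms? Look at partner A: N5 carries the formal plus charge, N6 carries the formal minus charge, and N6 is bonded to the ring carbonyl carbon. C3 is a methylene end on N5. On partner B, C8 bears the acetyl group and C4 bears a hydrogen. That leaves you with three questions. Do C3-C4 and N6-C8 grow at one pace? Which partner gives electrons? How high is the barrier?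

Go to the saddle point. How long are the new bonds there? The optimised structure has 2.05 Å for C3-C4 and 2.60 Å for N6-C8 at the transition state. At the other end of the path you find a C3-C4 distance of 1.51 Å at the product end of the path and an N6-C8 distance of 1.41 Å.

How far has each bond come? The charges are IAO charges and the bond orders are of Wiberg's kind, in the IAO basis, at B3LYP-D3(BJ)/def2-SVP. On that measure you read C3-C4 with a bond order of 0.41 at the transition state and N6-C8 with a bond order of 0.15. And the two bonds drawn as multiple? There you read C3-N5 with a bond order of 1.35 and C4-C8 with a bond order of 2.46. C3-C4 has covered 40% of the way to its product bond order, and N6-C8 has covered 14% of the way to its product bond order. Along the path N6-C8 lags behind C3-C4. The path runs in one stage, and the saddle point is early.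

What moves as the system crosses the saddle point? The structure has a single imaginary frequency of 396i cm-1. Of the stretching of the two forming bonds in the imaginary mode, C3-C4 makes up 94%.

Now, which partner gives electrons? The frontier orbitals offer you two pairings, and the gap from the HOMO of partner A to the LUMO of partner B at B3LYP-D3(BJ)/def2-SVP, 4.4 eV, is smaller than the gap from the HOMO of partner B to the LUMO of partner A at B3LYP-D3(BJ)/def2-SVP, 5.7 eV. In the calculation, partner A has given up 0.14 e of charge at the transition state, and partner B has taken up 0.14 e of charge at the transition state.

Next come the energies. Unless something else is named, barriers are counted from the separated molecules and given in electronic energy, in the gas phase, at ωB97X-D/def2-TZVP//B3LYP-D3(BJ)/def2-SVP. What does it cost to bend each partner into shape? Here the electronic distortion energy of partner A at B3LYP-D3(BJ)/def2-SVP in the gas phase, 10.0 kcal/mol, and that of partner B, 9.2 kcal/mol, are about the same. Set against that cost, you have an electronic interaction energy of -21.2 kcal/mol between the two distorted partners at the transition state at B3LYP-D3(BJ)/def2-SVP in the gas phase.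

So how high is the barrier? The climb comes out as a 5.9 kcal/mol barrier at ωB97X-D/def2-TZVP//B3LYP-D3(BJ)/def2-SVP in the gas phase, in electronic energy, above the separated molecules. And where does the step end? The calculation gives a -60.6 kcal/mol reaction energy at ωB97X-D/def2-TZVP//B3LYP-D3(BJ)/def2-SVP in the gas phase, in electronic energy, between the separate, relaxed molecules of the two sides.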